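What happens in this step, and how high is its barrier: `CO[Si](OC)(OC)[C@H:4]([CH:6]=[CH2:3])[O:7][C:2]#[N:5]>>CO[Si](OC)(OC)/[CH:4]=[CH:6]/[CH2:3][N:5]=[C:2]=[O:7]`?

Start with what has to be made and what has to be broken: N5-C3 has to form, and O7-C4 has to break. The step drawn here, read from left to right, is a [3,3]-sigmatropic rearrangement of an allylic cyanate or thiocyanate to an isocyanate or isothiocyanate.

Now the reactant, atom by atom. It is built on C4, a stereocentre as drawn, which carries four different partners: a hydrogen, a silicon atom with three methoxy groups, the oxygen O7 and the vinyl carbon C6. C6 bears one hydrogen and is double-bonded to C3, a methylene end with two hydrogens. O7 links C4 to C2, and C2 is the carbon of a cyano group, triply bonded to the terminal nitrogen N5. Read along the chain, the reacting atoms run C3, C6, C4, O7, C2, N5: six atoms in a row, and the two ends of that row are the atoms of the new bond. At the saddle point these reacting atoms form a ring of six atoms. No bond to silicon stands among those that change.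

Beyond the two bonds named, four bonds change order. C4-C6 rises to a double bond and C6-C3 drops to a single bond, so the carbon-carbon double bond now lies one atom along the chain. C2-O7 rises to a double bond, and N5-C2 drops from a triple to a double bond. In the product, C3 is a methylene carbon bound to N5, C2 stands between N5 and O7 in an isocyanate group, and C4 is an alkene carbon bearing silicon and one hydrogen, with the new double bond drawn trans.

Counted from the reactant at its lowest located minimum: electronic energies, gas phase, geometries from B3LYP-D3(BJ)/def2-SVP throughout. 13.2 kcal/mol at B3LYP/def2-SVP, 11.9 kcal/mol at B3LYP-D3(BJ)/def2-SVP: this step's barrier moves by -1.3 kcal/mol between the two. Over 165 steps of the class, computed alike, that change has a median of -1.8 kcal/mol; its middle eight tenths run from -2.7 kcal/mol to -0.8 kcal/mol: this step lies inside that span. A next step of this class computed alike: its barrier at B3LYP/def2-SVP plus the class's median, give or take 1.0 kcal/mol, is what to expect at B3LYP-D3(BJ)/def2-SVP: it held in eight of ten or more of these steps. On this step itself 13.2 kcal/mol with the median added gives 11.4 kcal/mol, 0.5 kcal/mol from the 11.9 kcal/mol at B3LYP-D3(BJ)/def2-SVP: within that allowance; with nothing added the two barriers lie 1.3 kcal/mol apart; this step is one of the 165 steps counted.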